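What could the forecaster see? It had the two structures, the bonds that change, the level and the medium, and it had no number of the calculation. What stayed hidden was how high the barrier stands, how long the forming bonds are at the saddle point, and where that point lies on the path.

The step as drawn is `N#CC[N:1]=[N+:7]=[N-:8].COC(=O)C[C:3]#[C:9]C>>COC(=O)C[c:3]1[n:8][n:7][n:1](CC#N)[c:9]1C`. As drawn, from left to right, this step is a 1,3-dipolar cycloaddition of an azide to an alkyne. Partner A is `N#CC[N:1]=[N+:7]=[N-:8]`, which bears N1, N7 and N8, and partner B is `C[C:9]#[C:3]CC(=O)OC`, which bears C3 and C9. N1 carries the cyanomethyl group, and N8 is the terminal nitrogen of the azide. C3 carries a methylene that leads on to the ester group, and C9 carries a methyl group. The new bonds are N1-C9 and N8-C3, and they close a five-membered ring.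

The forecaster judged that neither partner was well activated. It reasoned that the methylene would insulate the ester group from the triple bond, and it expected only a mild inductive pull from that group. The forecaster argued that the azide and the alkyne would both pay a substantial distortion energy for losing linearity, and it concluded that the addition would be intrinsically slow. Both forming bonds were expected to be long at the saddle point. The forecaster mistook N8 for the more nucleophilic end of the dipole, which in an azide is the substituted nitrogen, and so thought that N8-C3 should be a little shorter than N1-C9. The forecaster concluded that both ring-closing interactions would be well developed and that the transition state would sit centrally on the path.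

What has to be known first is the geometry of the saddle point. How long is the bond at the substituted nitrogen? The optimised structure has N1-C9 at 2.32 Å at the transition state. The forecast of 2.24 Å for N1-C9 came out 0.08 Å too short, which counts as a hit. And the bond at the terminal nitrogen? Here the same structure has N8-C3 at 2.16 Å. The forecast of 2.18 Å for N8-C3 came out 0.02 Å too long, which counts as a hit. For scale, the path ends with N1-C9 at 1.37 Å at the product end of the path and N8-C3 at 1.37 Å.

Next comes the energy, and a number means nothing until its terms are fixed: unless something else is named, an energy here is an electronic energy at ωB97M-V/def2-TZVP on geometries from B3LYP-D3(BJ)/def2-SVP in the gas phase and a barrier is counted from the separated molecules. What separates the two sides of the step? The calculation puts there a reaction energy of -76.4 kcal/mol at ωB97M-V/def2-TZVP//B3LYP-D3(BJ)/def2-SVP in the gas phase, in electronic energy, between the separate, relaxed molecules of the two sides. How high is the climb on the way? The answer is a barrier of 17.9 kcal/mol at ωB97M-V/def2-TZVP//B3LYP-D3(BJ)/def2-SVP in the gas phase, in electronic energy, above the separated molecules. The blind forecast of 26.0 kcal/mol for the barrier in electronic energy above the separated molecules at ωB97M-V/def2-TZVP//B3LYP-D3(BJ)/def2-SVP in the gas phase came out 8.1 kcal/mol too high.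

Does the path pause anywhere between its two ends? The path has a single stage. Which frontier pairing lies closer? The gap from the HOMO of partner A to the LUMO of partner B at B3LYP-D3(BJ)/def2-SVP, 8.1 eV, is larger than the gap from the HOMO of partner B to the LUMO of partner A at B3LYP-D3(BJ)/def2-SVP, 5.4 eV. Does charge pass between the partners by the saddle point? Charges are IAO charges and bond orders are Wiberg bond orders in the IAO basis, at B3LYP-D3(BJ)/def2-SVP. In these terms, partner A has taken up 0.09 e of charge at the transition state, and partner B has given up 0.09 e of charge at the transition state.

That leaves the question of how far the bonds have come. The computed orders at the saddle point give N1-C9 with a bond order of 0.21 at the transition state and N8-C3 with a bond order of 0.29. The bonds already present in the partners stand with N1-N7 with a bond order of 1.43, N7-N8 with a bond order of 2.12 and C9-C3 with a bond order of 2.49. Measured against the whole path, N1-C9 has made 17% of its change in bond order, and N8-C3 has made 22% of its change in bond order. The two forming bonds have made 19% of their change in bond order on average. The two new bonds also come with a synchronicity of 0.87 at the transition state. As for the place of the saddle point on the path, the blind forecast that the transition state would be central does not hold: the saddle point is early.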